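What sits on the reacting atoms? The step as drawn is `Fc1ccccc1[C:2]#[N+:6][O-:7].C1CC1[C:1]#[CH:9]>>Fc1ccccc1-[c:2]1[n:6][o:7][cH:9][c:1]1C1CC1`. C2 bears a benzene ring with a fluorine on the ring carbon next to the point of attachment, and the chain runs on from C2 through N6 to O7. In the other molecule, C1 bears a cyclopropyl group and C9 bears a hydrogen.

As drawn, from left to right, this step is a 1,3-dipolar cycloaddition of a nitrile oxide to an alkyne.

What has to be known about the bonds? Two bonds form, C2-C1 and O7-C9. The atoms C2, N6, O7, C9 and C1 end up as the five-membered ring of the product, with the cyclopropyl group on C1 and the fluorinated benzene ring on C2. Between the two sides lies a saddle point, and there the reacting atoms form a ring of five atoms.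

A barrier for this step is always a barrier at some level, and the sceptic asks which. The saddle point and the minima on both sides were optimised at B3LYP-D3(BJ)/def2-SVP. Both PBE0-D3(BJ)/def2-TZVP and ωB97X-D/6-311+G(d,p) enter as single points on those geometries. What does each of these two levels do to the barrier? And how high is the barrier at each level?

The terms have to be fixed before any energy is read: unless something else is named, an energy here is an electronic energy at B3LYP-D3(BJ)/def2-SVP in the gas phase and a barrier is counted from the separated molecules.

Each shift needs asking for on its own. In electronic energy in the gas phase, the change from B3LYP-D3(BJ)/def2-SVP to PBE0-D3(BJ)/def2-TZVP//B3LYP-D3(BJ)/def2-SVP raises the barrier, counted from the separated molecules, by 3.0 kcal/mol. The sceptic puts the same question to the second single-point level, and here in electronic energy in the gas phase, the change from B3LYP-D3(BJ)/def2-SVP to ωB97X-D/6-311+G(d,p)//B3LYP-D3(BJ)/def2-SVP raises the barrier, counted from the separated molecules, by 4.9 kcal/mol.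

Shifts alone leave the height itself unstated. What are the barriers themselves? Keeping the structures of the saddle point and of the minima on both sides as B3LYP-D3(BJ)/def2-SVP gave them, the barrier in electronic energy above the separated molecules in the gas phase is 11.3 kcal/mol at B3LYP-D3(BJ)/def2-SVP, 14.3 kcal/mol at PBE0-D3(BJ)/def2-TZVP and 16.2 kcal/mol at ωB97X-D/6-311+G(d,p).

One quantity remains: the energy between the two sides of the step. What is it at each level? For the geometries' own level, the calculation finds a -78.8 kcal/mol reaction energy at B3LYP-D3(BJ)/def2-SVP in the gas phase, in electronic energy, between the separate, relaxed molecules of the two sides. Beside it stands a -81.8 kcal/mol reaction energy at PBE0-D3(BJ)/def2-TZVP//B3LYP-D3(BJ)/def2-SVP in the gas phase, in electronic energy, between the separate, relaxed molecules of the two sides. The third value is a -80.5 kcal/mol reaction energy at ωB97X-D/6-311+G(d,p)//B3LYP-D3(BJ)/def2-SVP in the gas phase, in electronic energy, between the separate, relaxed molecules of the two sides.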